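`CO[C:2]([CH:6]=[CH2:8])=[CH2:7].CC(=O)[C:9]#[C:4]C(F)(F)F`

Bonds to make: C8-C9 and C7-C4, in `CO[C:2]([CH:6]=[CH2:8])=[CH2:7].CC(=O)[C:9]#[C:4]C(F)(F)F>>CO[C:2]1=[CH:6][CH2:8][C:9](C(C)=O)=[C:4](C(F)(F)F)[CH2:7]1`. Those are the two bonds that form, and no drawn bond breaks; everything else is a reshuffle of bond orders. C2 carries the methoxy group and stands in the chain C7, C2, C6, C8, with double bonds at C2-C7 and C8-C6 on the left. In the drawn product, C2-C7 drops to a single bond, C8-C6 drops to a single bond, and C6-C2 rises to a double bond. C9-C4 is a triple bond on the left and a double bond on the right. C9 bears the acetyl group and C4 the trifluoromethyl group. Counting round the product gives C2, C6, C8, C9, C4, C7: a six-membered ring.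

The step drawn here, read from left to right, is a Diels-Alder reaction with an alkyne as the dienophile. Turning an acyl group about its bond to the alkyne carbon can give more than one saddle point, and only one of them is given here, so its barrier is not shown to be the lowest; in a check of twelve reactions of ester and ketone alkynes (b3lyp-d3bj with def2-svp, three starts each, one group turned) two or three were found, the next about as high as the lowest on ten.

The saddle point was found at B3LYP-D3(BJ)/def2-SVP, along with the minima on both sides. At that saddle point the reacting atoms form a ring of six atoms. Open questions for later me: how high does each level put this one saddle point? What does each level give for the whole step? And how far apart are the barriers, level by level?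

Convention for these notes: what follows is electronic energy at B3LYP-D3(BJ)/def2-SVP in the gas phase, with each barrier counted from the separated molecules, wherever nothing else is named.

Start with the level that made the structures: the calculation gives this saddle point a barrier of 3.9 kcal/mol in electronic energy above the separated molecules at B3LYP-D3(BJ)/def2-SVP in the gas phase. The other two levels are single points on those same structures, the saddle point's and the minima's. One single point assigns the saddle point a barrier of 11.8 kcal/mol in electronic energy above the separated molecules at M06-2X/def2-TZVP//B3LYP-D3(BJ)/def2-SVP in the gas phase. The other assigns it a barrier of 8.8 kcal/mol in electronic energy above the separated molecules at ωB97X-D/def2-SVP//B3LYP-D3(BJ)/def2-SVP in the gas phase.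

Now the other end of the step, the product against the two starting molecules. The level of the optimisation assigns the step a reaction energy that comes to -72.5 kcal/mol in electronic energy between the separate, relaxed molecules of the two sides at B3LYP-D3(BJ)/def2-SVP in the gas phase. Taking the single points in the same order, the step has a reaction energy that comes to -68.7 kcal/mol in electronic energy between the separate, relaxed molecules of the two sides at M06-2X/def2-TZVP//B3LYP-D3(BJ)/def2-SVP in the gas phase. The remaining single point assigns it a reaction energy that comes to -78.9 kcal/mol in electronic energy between the separate, relaxed molecules of the two sides at ωB97X-D/def2-SVP//B3LYP-D3(BJ)/def2-SVP in the gas phase.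

Back to the saddle point: how far does each single-point barrier stand from the barrier at the level of the optimisation? Set against B3LYP-D3(BJ)/def2-SVP, M06-2X/def2-TZVP//B3LYP-D3(BJ)/def2-SVP raises the barrier, counted from the separated molecules, by 7.9 kcal/mol; both barriers are in electronic energy in the gas phase. Then the remaining single point: set against B3LYP-D3(BJ)/def2-SVP, ωB97X-D/def2-SVP//B3LYP-D3(BJ)/def2-SVP raises the barrier, counted from the separated molecules, by 4.9 kcal/mol; both barriers are in electronic energy in the gas phase.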